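`CC[C:8]#[N+:5][CH2-:7].CCS[CH:6]=[CH2:4]>>CCS[C@@H:6]1[CH2:7][N:5]=[C:8](CC)[CH2:4]1`

`[CH:8]#[N+:5][CH2-:7].CCS[CH:6]=[CH2:4]>>CCS[C@@H:6]1[CH2:7][N:5]=[CH:8][CH2:4]1`

One class holds both reactions shown: taken from left to right as drawn, either one is a 1,3-dipolar cycloaddition of a nitrile ylide to an alkene.

The single change between the two structures is the group on C8: the ethyl member carries an ethyl group there, the hydrogen member a hydrogen atom. On the left-hand side of each reaction stand two molecules. One is the nitrile ylide, a chain of C8, N5 and C7 in which C8 is triply bonded to N5, N5 bears a positive formal charge and C7, a methylene end, bears a negative one. The other is ethyl vinyl sulfide, whose double bond joins the terminal carbon C4 to C6, the carbon that bears sulfur. On the right-hand side of each reaction stands one molecule, with a five-membered ring of one nitrogen atom and four carbon atoms. In both reactions C8-C4 forms and C7-C6 forms. C4-C6 drops to a single bond. The triple bond between carbon and nitrogen on the left-hand side stands as a double bond on the right, and the two formal charges are gone. The changed group sits directly on C8, an atom whose bonds change: on the left at the end of the triple bond, on the right on the ring carbon that carries the double bond to N5 and the new bond to C4.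

The four numbers rest on the structures optimised at B3LYP-D3(BJ)/def2-SVP, on which the harmonic frequencies are computed at the same level; both reaction energies are defined alike: the difference between the separate, relaxed molecules of the two sides, with the left-hand side subtracted; which member has the lower, that is the more negative, reaction energy is said only for differences above 1.0 kcal/mol; the level B3LYP-D3(BJ)/def2-SVP and the gas phase are common to the four reaction energies; in the free energies the temperature is 298.15 K and each molecule is an ideal gas at 1 atm; a product that is one molecule has less free motion than the two reactants had, and only the free energy counts that loss of entropy. For the reaction energy in electronic energy the calculation returns -71.4 kcal/mol for the ethyl member and -69.7 kcal/mol for the hydrogen member; the difference comes to 1.7 kcal/mol, and the lower value belongs to the ethyl member. The ethyl member has a reaction energy of -50.6 kcal/mol in free energy, the hydrogen member one of -50.0 kcal/mol; the two differ by 0.6 kcal/mol: too close to call. Run the hydrogen member's reaction forwards and the ethyl member's backwards, on paper: the energy of that exchange is the hydrogen member's reaction energy less the ethyl member's. The step from electronic energy to free energy changes the reaction energy of the ethyl member by +20.8 kcal/mol and that of the hydrogen member by +19.7 kcal/mol: the difference goes from +1.7 kcal/mol to +0.6 kcal/mol, a change of 1.1 kcal/mol. In this class, where 328 pairs of 315 reactions are counted, this change of the kind of energy shifts a reaction energy by 19.5 kcal/mol and the difference within a pair by 0.5 kcal/mol, median sizes; in eight pairs out of ten the difference changes by at most 0.9 kcal/mol; a lower member is named in electronic energy in 225 pairs; in free energy that member stays lower in 198, gives way in none, and the call is too close in 27; the pairs counted for the class include this pair. On a further pair from this class, the difference in free energy can be put equal to the one in electronic energy, a rule that is off by 0.9 kcal/mol or less eight times out of ten; the ranking is kept in 198 of 225 ranked pairs; a difference changes by 0.5 kcal/mol in the median, a reaction energy on its own shifts by 19.5 kcal/mol: at least twice as much; the 0.9 kcal/mol reflects how the differences scatter, not how accurate the harmonic treatment is. Held against that rule, this pair's difference changes by 1.1 kcal/mol, outside the rule's 0.9 kcal/mol; the ranking that can be given in electronic energy, with the ethyl member lower, is too close to call in free energy.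

How often such an estimate holds was counted on some computed cases of the class; for further cases it may hold less often.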